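`[CH2:6]=[O+:4][O-:9].Cc1ccc([CH:8]=[CH2:7])cc1>>Cc1ccc([CH:8]2[CH2:6][O:4][O:9][CH2:7]2)cc1`

`[CH2:6]=[O+:4][O-:9].CC(C)(C)[CH:8]=[CH2:7]>>CC(C)(C)[CH:8]1[CH2:6][O:4][O:9][CH2:7]1`

The two reactions shown share their class: either one, taken from left to right as drawn, is a 1,3-dipolar cycloaddition of a carbonyl oxide to an alkene.

The single change between the two structures is the group on C8: 4-methylphenyl in the 4-methylphenyl member, tert-butyl in the tert-butyl member. On the left-hand side of each reaction stand two separate molecules: the same carbonyl oxide, with C6 doubly bonded to the positively charged O4 and with the negatively charged O9 at the end of the chain, and an alkene with C8 doubly bonded to the methylene carbon C7. On the right-hand side stands one neutral molecule with a five-membered ring of three carbons and two oxygens. Its ring atoms, in sequence, are C8, C6, O4, O9 and C7. In both reactions two bonds are new: C6-C8 forms between the carbon of the carbonyl oxide and the substituted alkene carbon, and O9-C7 forms between the terminal oxygen and the methylene end of the alkene. C6-O4 drops to a single bond, and C8-C7 drops to a single bond; the formal charges on O4 and O9 are gone. The varied group sits directly on C8, one of the atoms whose bonds change: on an alkene carbon on the left-hand side, on a ring carbon bonded to C6 and C7 on the right-hand side.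

Structures are not part of the comparison: reactants and products are those optimised at B3LYP-D3(BJ)/def2-SVP for both levels; either member's reaction energy is a difference between the separate, relaxed molecules of the two sides: right-hand side less left-hand side; lower means more negative or less positive, and a lower member is named only where the two differ by more than 1.0 kcal/mol; only the level changes; the reaction energies stay electronic and in the gas phase. The 4-methylphenyl member's reaction energy at B3LYP-D3(BJ)/def2-SVP amounts to -64.7 kcal/mol, the tert-butyl member's to -66.7 kcal/mol, so that the tert-butyl member lies 2.0 kcal/mol lower. The reaction energies at ωB97M-V/def2-TZVP are -69.0 kcal/mol (the 4-methylphenyl member) and -70.0 kcal/mol (the tert-butyl member); the two differ by 1.0 kcal/mol: too close to call. Run the tert-butyl member's reaction forwards and the 4-methylphenyl member's backwards, on paper: the energy of that exchange is the tert-butyl member's reaction energy less the 4-methylphenyl member's. As the level changes, the 4-methylphenyl member's reaction energy shifts by -4.3 kcal/mol, the tert-butyl member's by -3.3 kcal/mol; that takes the difference from -2.0 kcal/mol to -1.0 kcal/mol: a change of 1.0 kcal/mol. In this class, where 196 pairs of 175 reactions are counted, signs aside, the median is 4.2 kcal/mol for a reaction energy's shift and 0.9 kcal/mol for a difference's change, and 1.5 kcal/mol bounds the change in eight pairs out of ten; for the 136 pairs that can be ranked at B3LYP-D3(BJ)/def2-SVP, the ranking at ωB97M-V/def2-TZVP is the same in 116, reversed in none and too close to call in 20; this pair is part of that count. Given a further pair from this class, carry the difference at B3LYP-D3(BJ)/def2-SVP over unchanged; eight times out of ten the difference at ωB97M-V/def2-TZVP lies within 1.5 kcal/mol of that; in 116 of the 136 ranked pairs the lower member stays the same; for a single reaction energy the median shift is 4.2 kcal/mol, two times the difference's 0.9 kcal/mol or more; agreement between the two settings is counted; the accuracy of either level is a separate matter. For this pair the rule is off by 1.0 kcal/mol, a miss within the 1.5 kcal/mol that covers eight pairs in ten; the tert-butyl member lies lower at B3LYP-D3(BJ)/def2-SVP, while at ωB97M-V/def2-TZVP no lower member can be named.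

How often such an estimate holds was counted on some computed cases of the class; for further cases it may hold less often.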